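`C#C[C:1](=[O:6])[CH2:7][OH:4]`

Question: in the shift that turns a hydroxymethyl ketone unit into a hydroxy aldehyde unit, how does the barrier respond to the group on C1 in four members, and which other computed quantities change from member to member beside it?

Answer. The bookkeeping of bonds comes at the start. C1-H7 forms and O6-H4 forms. C7-H7 breaks and O4-H4 breaks. The bond between C7 and O4, drawn single in the reactant, rises to a double bond. C1-O6, drawn double in the reactant, drops to a single bond. Two hydrogen atoms move in the same step: H7 goes from carbon to the neighbouring carbon, H4 goes from one oxygen to the other. The reacting atoms form a ring of six atoms at the transition state in each of the four members. For the ethynyl member the whole change is `C#C[C:1](=[O:6])[CH2:7][OH:4]>>C#C[C@H:1]([OH:6])[CH:7]=[O:4]`.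

What differs is the group on C1, the carbon that takes up H7 and that carries O6. It is bonded directly to a reacting atom in every member. The reactants are `C#C[C:1](=[O:6])[CH2:7][OH:4]` for the ethynyl member, `CCO[C:1](=[O:6])[CH2:7][OH:4]` for the ethoxy member, `N#C[C:1](=[O:6])[CH2:7][OH:4]` for the cyano member and `[O:6]=[C:1]([CH2:7][OH:4])CCO` for the 2-hydroxyethyl member. As drawn, they fall into groups by the atom that is attached to C1. In the ethynyl member and the cyano member that atom is a carbon of a triple bond. In the 2-hydroxyethyl member it is a saturated carbon of a chain that ends in a further hydroxyl group. In the ethoxy member it is an oxygen, and the reactant is an ester where the other three are ketones. The product of the ethoxy member, `CCO[C@@H:1]([OH:6])[CH:7]=[O:4]`, has two oxygen atoms on C1.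

How high is the climb in each case? A word on conventions: unless something else is named, an energy here is an electronic energy at ωB97M-V/def2-TZVP on geometries from B3LYP-D3(BJ)/def2-SVP in the gas phase, and a barrier is counted from the minimum at the reactant end of the path. The four members come out as follows, in rising order of the barrier in electronic energy above the minimum at the reactant end of the path at ωB97M-V/def2-TZVP//B3LYP-D3(BJ)/def2-SVP in the gas phase: the 2-hydroxyethyl member, 45.7 kcal/mol, and the ethynyl member, 46.1 kcal/mol, about the same; the cyano member, 47.8 kcal/mol; the ethoxy member, 59.5 kcal/mol. The spread is a range of 13.8 kcal/mol between the lowest and the highest value of the barrier in electronic energy above the minimum at the reactant end of the path at ωB97M-V/def2-TZVP//B3LYP-D3(BJ)/def2-SVP in the gas phase in the series.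

Now the reaction energies. Computed for the same four, they stand in rising order of the reaction energy in electronic energy between the minima at the two ends of the path at ωB97M-V/def2-TZVP//B3LYP-D3(BJ)/def2-SVP in the gas phase: the cyano member, 0.3 kcal/mol; the ethynyl member, 3.9 kcal/mol; the 2-hydroxyethyl member, 5.3 kcal/mol; the ethoxy member, 19.7 kcal/mol. Does the reaction energy go along with the barrier here?

Among the four members, in three of the five pairs that differ in both, the lower barrier in electronic energy above the minimum at the reactant end of the path at ωB97M-V/def2-TZVP//B3LYP-D3(BJ)/def2-SVP in the gas phase goes with the lower reaction energy between the minima at the two ends of the path, in the other two with the higher: the two do not go one way together.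

Next comes the place of each saddle point on its path, and for that a second convention is needed: charges are IAO charges and bond orders are Wiberg bond orders in the IAO basis, at B3LYP-D3(BJ)/def2-SVP. For the member with oxygen on C1, the transition state of the ethoxy member is late. For one of the two with a triple bond beside C1, the transition state of the ethynyl member is central, and the transition state of the cyano member is central. For the member with the saturated chain, the transition state of the 2-hydroxyethyl member is central.

Which of the two hydrogen atoms has moved further at the saddle point? Take the ethynyl member as the example. The optimised structure has C1-H7 at 1.57 Å and O6-H4 at 1.04 Å and C7-H7 at 1.30 Å and O4-H4 at 1.63 Å at the transition state of the ethynyl member. Of the two bonds that are made, at the transition state of the ethynyl member, O6-H4 is further along than C1-H7. Of the two bonds that are given up, O4-H4 is further along than C7-H7 at the transition state of the ethynyl member. For the two bonds to H4, at the transition state of the ethynyl member, O4-H4 and O6-H4 are about equally far along. The same questions can be put to the ethoxy member, where at the transition state of the ethoxy member, O6-H4 is further along than C1-H7, and at the transition state of the ethoxy member, O4-H4 is further along than C7-H7.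

How do the lengths of the two bonds that are given up vary across the members? For the bond from carbon to H7 the geometries stand in rising order of the length of C7-H7 at the transition state: the cyano member, 1.29 Å, and the ethynyl member, 1.30 Å, and the 2-hydroxyethyl member, 1.31 Å, about the same; the ethoxy member, 1.39 Å. For the bond from oxygen to H4 they stand in rising order of the length of O4-H4 at the transition state: the 2-hydroxyethyl member, 1.55 Å, and the cyano member, 1.56 Å, about the same; the ethynyl member, 1.63 Å; the ethoxy member, 1.70 Å.

Then the charges, one atom at a time, starting with the carbon that bears the varied group. On that atom the members stand in rising order of the charge on C1 at the transition state: the cyano member, 0.23 e, and the ethynyl member, 0.24 e, about the same; the 2-hydroxyethyl member, 0.27 e; the ethoxy member, 0.42 e. The hydrogen that travels between the two carbon atoms is next, and its values run in rising order of the charge on H7 at the transition state: the ethoxy member, 0.05 e; the 2-hydroxyethyl member, 0.11 e; the ethynyl member, 0.14 e, and the cyano member, 0.15 e, about the same. The oxygen that takes up H4 remains, with the members in rising order of the charge on O6 at the transition state: the ethoxy member, -0.45 e, and the 2-hydroxyethyl member, -0.44 e, about the same; the ethynyl member, -0.40 e, and the cyano member, -0.38 e, about the same. Does the charge on O6 at the transition state go along with the barrier?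

Among the four members, in two of the three pairs that differ in both, the lower barrier in electronic energy above the minimum at the reactant end of the path at ωB97M-V/def2-TZVP//B3LYP-D3(BJ)/def2-SVP in the gas phase goes with the less negative charge on O6 at the transition state, in the other one with the more negative: the two do not go one way together; in two further pairs the barrier differs though that charge does not.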